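Study note, reaction as drawn: `CC(C)[C:2]1=[C:8](C)[C@@H:4]2CC[C@H:1]1[C:5]2=[O:7]>>CC(C)[C:2]1=[CH:1]CC[CH:4]=[C:8]1C.[C-:5]#[O+:7]`. The isopropyl group sits on C2 and the methyl group sits on C8, and these two carbons share the one carbon-carbon double bond of the reactant. As drawn, from left to right, this step is a cheletropic loss of carbon monoxide from a cyclic ketone to a diene.

The reactant `C[C:8]1=[C:2](C(C)C)[C@H:1]2CC[C@@H:4]1[C:5]2=[O:7]` is a bicyclic ketone. Its six-membered carbocycle runs through C1, C2, C8, C4 and two methylene carbons, and the carbonyl carbon C5 is bonded to both C1 and C4, which makes it a one-carbon bridge. C1 and C4 are the bridgehead carbons: each carries one hydrogen, each is a stereocentre as drawn, and each has one alkene carbon as a neighbour, C2 for C1 and C8 for C4. The two sides of the bridge differ, then: the neighbour of C1 bears the isopropyl group, and the neighbour of C4 bears the methyl group. C5 bears no hydrogen; its three partners are O7, C1 and C4. The two methylene carbons carry no bond change.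

Now the changes. C1-C5 breaks and C4-C5 breaks, and the drawn double bond C5-O7 ends as the triple bond of carbon monoxide, `[C-]#[O+]`. In the carbocycle, C1-C2 rises to a double bond, C8-C4 rises to a double bond, and C2-C8 drops to a single bond. That gives `C[C:8]1=[CH:4]CC[CH:1]=[C:2]1C(C)C`, whose two new double bonds are joined through C2-C8, and whose C1 and C4 each bear one hydrogen and are stereocentres no longer.

B3LYP-D3(BJ)/def2-SVP, gas phase, for energies, geometries and harmonic frequencies alike; in this class one molecule passes through the saddle point, and both barriers count from the reactant at its lowest located minimum. Added here is the change in zero-point energy, the energy that a molecule's vibrations keep even at absolute zero. 36.8 kcal/mol in electronic energy, 34.4 kcal/mol with zero-point energy: a correction of -2.4 kcal/mol. 383 reactions of the class are counted: their median correction is -2.5 kcal/mol, and four of five run from -2.8 kcal/mol to -2.3 kcal/mol. A margin of 0.3 kcal/mol around the electronic barrier less 2.5 kcal/mol took in at least four in five of these reactions: keep it for a further reaction. 36.8 kcal/mol less 2.5 kcal/mol leaves 34.3 kcal/mol; computed: 34.4 kcal/mol; the gap, 0.1 kcal/mol, lies inside the margin.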